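`CC(C)(C)O[C@H:7]1[CH:1]=[CH:9][S:2]1`

S2-C7 is the bond that has to break in `CC(C)(C)O[C@H:7]1[CH:1]=[CH:9][S:2]1>>CC(C)(C)O/[CH:7]=[CH:1]/[CH:9]=[S:2]`. As drawn, from left to right, this step is a four-electron ring opening of a 2H-thiete. The reactant is a four-membered ring of one sulfur and three carbons. C7 is the saturated ring carbon and a stereocentre: it carries a tert-butoxy group through oxygen, one hydrogen, C1 and S2. C1 and C9 share the ring's double bond and carry one hydrogen each, and S2 links C9 back to C7. With S2-C7 gone, the ring is open and the product is a thioaldehyde chain. C1-C7 rises to a double bond, S2-C9 rises to a double bond, and C9-C1 drops to a single bond. C7 now bears the tert-butoxy group at one end of the chain, and S2 stands at the other end as the thiocarbonyl sulfur on C9. Counted from the reactant at its lowest located minimum: electronic energies, gas phase, geometries from B3LYP-D3(BJ)/def2-SVP throughout. This step's barrier is 11.6 kcal/mol at M06-2X/def2-TZVP and 11.5 kcal/mol at ωB97M-V/def2-TZVP: it moves by -0.1 kcal/mol. In its class the 106 steps computed alike have a median move of 0.0 kcal/mol; eight of ten moves range from -0.2 kcal/mol to +0.6 kcal/mol: this step lies inside that span. At 0.0 kcal/mol the class's median move adds little, so the allowance matters most; on a next step computed alike the M06-2X/def2-TZVP barrier and the class's median together estimate the barrier that ωB97M-V/def2-TZVP would give, allowance 0.6 kcal/mol: of the steps counted, eight of ten or more bear that out. With nothing added this step's barrier at M06-2X/def2-TZVP lies 0.1 kcal/mol from the one at ωB97M-V/def2-TZVP; the class's median brings it to 11.6 kcal/mol, which is 0.1 kcal/mol off: within the allowance. This step is itself among the 106 steps counted.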